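Notes to self, the step is `C[C:1]#[N+:6][S-:3].[CH:9]#[CH:8]>>C[c:1]1[n:6][s:3][cH:8][cH:9]1`.

Two bonds have to be made, C1-C9 and S3-C8, and nothing has to break outright. C1-N6 and C9-C8 are the other two bonds in play: each is drawn triple on the left and each stops being triple in the product.

Now the pieces one at a time. The sulfur-bearing reactant is `C[C:1]#[N+:6][S-:3]`. C1 carries a methyl group and is triply bonded to N6, N6 is singly bonded to S3, and S3 ends the chain. As drawn, N6 has a formal plus charge and S3 a formal minus charge. So this is a three-atom unit, C1, N6, S3, with C1 and S3 as its two ends.

The other reactant is ethyne, `[CH:9]#[CH:8]`: C9 and C8 triply bonded, one hydrogen on each. Ethyne has two identical ends, so only one product connectivity can come out.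

Join the two ends of the three-atom unit to the two carbons of ethyne and a ring closes: C1 takes C9, S3 takes C8. The product is `C[c:1]1[cH:9][cH:8][s:3][n:6]1`, with a five-membered ring. Going round it gives C1, N6, S3, C8, C9 and back to C1. C1 ends up bound to the methyl carbon, N6 and C9, and S3 ends up bound to N6 and C8. The methyl group stays on C1, C8 and C9 each keep their hydrogen, and the nitrogen-sulfur link is there on both sides. The formal charges of the left side are gone from the drawing. No atom is lost or gained: the product holds everything that the two reactants brought.

How high is the saddle point on the way from the two reactants to that ring?

No structure was relaxed in a solvent: each number there rests on single points at the gas-phase geometries and is set against the gas phase; energies are electronic, at B3LYP-D3(BJ)/def2-SVP, the barrier counted from the complex of the two partners; 0.5 kcal/mol or less counts as about the same. The calculation gives a barrier of 12.3 kcal/mol in the gas phase for this step. In acetonitrile the conductor-like model raises the barrier by 0.7 kcal/mol and SMD raises it by 0.4 kcal/mol: the second counts as about the same as in the gas phase. In toluene the conductor-like model raises the barrier by 0.3 kcal/mol and SMD raises it by 0.4 kcal/mol: both count as about the same as in the gas phase. Between the two solvents in the conductor-like model the barrier differs by 0.4 kcal/mol, which counts as about the same. By charge is meant the IAO charge. The labelled atoms are, as drawn, C1, N6 and S3 of the sulfur-bearing reactant and C8 and C9 of ethyne: C1-C9 and S3-C8 form at them, and C1-N6 and C9-C8 stop being triple. At the transition state the labelled atoms bear about as much charge, signs aside, as at the reactant end of the path. Of every 100 steps computed alike whose labelled atoms bear about as much charge, signs aside, at the transition state, acetonitrile in the conductor-like model lowers the barrier in 51, leaves it about the same in 33 and raises it in 16: this step is one of the 16 with the higher barrier; in SMD acetonitrile leaves this step's barrier about the same.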